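Start with the groups around the reacting carbons in `C[C:8](/[C:2](O)=[CH:7]\N)=[C:1](/C)N`. C8 carries a methyl group and sits between C2 and C1. C2 carries the hydroxyl group and is drawn with a double bond to C7, which holds an amino group and one hydrogen. C1, drawn with a double bond to C8, carries a methyl group and an amino group. The four carbons C7, C2, C8 and C1 thus make up a chain of two double bonds joined through the link between C2 and C8.

In the product `C[C:8]12[C:2](O)([CH:7]1N)[C:1]2(C)N` the bond C2-C1 forms and the bond C8-C7 forms. C2-C7 drops to a single bond, and C8-C1 drops to a single bond as well. The link between C2 and C8 then becomes the shared edge of two three-membered rings, one closed by C7 and one closed by C1. At the saddle point the reacting atoms form a ring of four atoms.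

What does it cost to pull an open chain into such a compact cage, and what does the cage itself cost against the open chain? One point of bookkeeping comes before any energy: unless something else is named, an energy here is an electronic energy at B3LYP-D3(BJ)/def2-SVP in the gas phase, and a barrier is counted from the minimum at the reactant end of the path. For the climb to the saddle point the calculation gives a barrier of 67.9 kcal/mol in electronic energy above the minimum at the reactant end of the path at B3LYP-D3(BJ)/def2-SVP in the gas phase. Across the whole step it arrives at a reaction energy in electronic energy between the minima at the two ends of the path at B3LYP-D3(BJ)/def2-SVP in the gas phase that comes to 35.5 kcal/mol.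

How much of this number belongs to the level that was chosen? The structures are kept and only the energies are redone, one level after another. Leaving out the dispersion correction yields a barrier of 68.2 kcal/mol in electronic energy above the minimum at the reactant end of the path at B3LYP/def2-SVP//B3LYP-D3(BJ)/def2-SVP in the gas phase. Against the starting level, in electronic energy in the gas phase, the change from B3LYP-D3(BJ)/def2-SVP to B3LYP/def2-SVP//B3LYP-D3(BJ)/def2-SVP moves the barrier, counted from the minimum at the reactant end of the path, by 0.3 kcal/mol, which counts as about the same. The reaction energy there appears as a reaction energy in electronic energy between the minima at the two ends of the path at B3LYP/def2-SVP//B3LYP-D3(BJ)/def2-SVP in the gas phase that comes to 34.7 kcal/mol.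

Next is the level with another functional and another basis set, where the computed result is a barrier of 68.7 kcal/mol in electronic energy above the minimum at the reactant end of the path at M06-2X/def2-TZVP//B3LYP-D3(BJ)/def2-SVP in the gas phase. Here, in electronic energy in the gas phase, the change from B3LYP-D3(BJ)/def2-SVP to M06-2X/def2-TZVP//B3LYP-D3(BJ)/def2-SVP moves the barrier, counted from the minimum at the reactant end of the path, by 0.8 kcal/mol, which counts as about the same. For the two ends of the path one finds a reaction energy in electronic energy between the minima at the two ends of the path at M06-2X/def2-TZVP//B3LYP-D3(BJ)/def2-SVP in the gas phase that comes to 31.4 kcal/mol.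

The remaining level returns a barrier of 66.1 kcal/mol in electronic energy above the minimum at the reactant end of the path at ωB97M-V/def2-TZVP//B3LYP-D3(BJ)/def2-SVP in the gas phase. With it comes a reaction energy in electronic energy between the minima at the two ends of the path at ωB97M-V/def2-TZVP//B3LYP-D3(BJ)/def2-SVP in the gas phase that comes to 32.1 kcal/mol. As for the shift, in electronic energy in the gas phase, the change from B3LYP-D3(BJ)/def2-SVP to ωB97M-V/def2-TZVP//B3LYP-D3(BJ)/def2-SVP lowers the barrier, counted from the minimum at the reactant end of the path, by 1.8 kcal/mol.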